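`CC(=O)/[CH:2]=[CH:7]/[CH:1]=[CH2:3].CC(=O)OC[CH:5]=[O:9]`

Question: how far does the barrier of the step below differ among three levels of theory?

Answer: The conjugated chain carries an acetyl group on C2, and its other end, C3, is a bare methylene end. In the partner, C5 is an aldehyde carbon that carries an acetoxymethyl group and is double-bonded to O9. The reaction as drawn is `CC(=O)/[CH:2]=[CH:7]/[CH:1]=[CH2:3].CC(=O)OC[CH:5]=[O:9]>>CC(=O)OC[C@@H:5]1[C@H:2](C(C)=O)[CH:7]=[CH:1][CH2:3][O:9]1`.

As drawn, from left to right, this step is a hetero-Diels-Alder reaction of a diene with a heterodienophile.

The structures show which bonds change. C2-C5 forms, joining the acetyl-bearing carbon to the aldehyde carbon, and C3-O9 forms, joining the methylene end to the oxygen. The product thus holds a six-membered ring with one oxygen in it. C5-O9 drops to a single bond, C2-C7 and C1-C3 drop to single bonds, and C7-C1 rises to a double bond.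

The saddle point and the minima on both sides were optimised at B3LYP-D3(BJ)/def2-SVP, and every other level is a single point on those geometries. At the saddle point the reacting atoms form a ring of six atoms, and its shape is endo, with the carbonyl of the acetyl group on C2 s-cis to the C2-C7 double bond.

What does a change of level do to the barrier, and how high is the barrier at each level? Energies are given in electronic energy at B3LYP-D3(BJ)/def2-SVP in the gas phase and a barrier is counted from the separated molecules, unless something else is named.

The shifts come before the barriers themselves, one level after the other. With B3LYP-D3(BJ)/def2-SVP as the reference, M06-2X/6-311+G(d,p)//B3LYP-D3(BJ)/def2-SVP gives a barrier, counted from the separated molecules, that is 4.6 kcal/mol higher, in electronic energy in the gas phase. For the remaining level, with B3LYP-D3(BJ)/def2-SVP as the reference, M06-2X/def2-TZVP//B3LYP-D3(BJ)/def2-SVP gives a barrier, counted from the separated molecules, that is 6.2 kcal/mol higher, in electronic energy in the gas phase.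

Now the barriers, in the same order. The saddle point of this step stands at a barrier of 15.3 kcal/mol in electronic energy above the separated molecules at B3LYP-D3(BJ)/def2-SVP in the gas phase. Next in the order comes a barrier of 19.9 kcal/mol in electronic energy above the separated molecules at M06-2X/6-311+G(d,p)//B3LYP-D3(BJ)/def2-SVP in the gas phase. The third entry is a barrier of 21.5 kcal/mol in electronic energy above the separated molecules at M06-2X/def2-TZVP//B3LYP-D3(BJ)/def2-SVP in the gas phase.

What about the two ends of the step? Closing the ring as drawn comes with a -26.0 kcal/mol reaction energy in electronic energy between the separate, relaxed molecules of the two sides at B3LYP-D3(BJ)/def2-SVP in the gas phase. Next in the order stands a -27.5 kcal/mol reaction energy in electronic energy between the separate, relaxed molecules of the two sides at M06-2X/6-311+G(d,p)//B3LYP-D3(BJ)/def2-SVP in the gas phase. The third entry is a -25.9 kcal/mol reaction energy in electronic energy between the separate, relaxed molecules of the two sides at M06-2X/def2-TZVP//B3LYP-D3(BJ)/def2-SVP in the gas phase.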